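I look at the drawn structures: `C=[C:4]([CH:8]=O)/[CH:9]=[N:1]/N>>C=[C:4]1[N:1](N)[CH:9]1[CH:8]=O`. On the left, C4 carries a methylene end, the formyl carbon C8 and C9. C9 is double-bonded to N1, and N1 carries an amino group. On the right, the methylene end is still on C4, the amino group is still on N1, and the formyl group sits on C9. The drawn product has a ring of three atoms: C4, N1 and C9. I write down the changes. C4-C8 breaks. C8-C9 forms. C4-N1 forms. C9-N1 drops to a single bond. That is two new bonds and one lost bond.

At the saddle point the reacting atoms form a ring of four atoms. The saddle point and the minima on both sides were optimised at B3LYP-D3(BJ)/def2-SVP. Every other level here is a single point on those structures.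

Now my open questions. How high is the barrier? What is the reaction energy? How far do these numbers differ from level to level?

Barriers are counted from the minimum at the reactant end of the path; unless something else is named they are given in electronic energy, in the gas phase, at B3LYP-D3(BJ)/def2-SVP. The calculation gives a barrier in electronic energy above the minimum at the reactant end of the path at B3LYP-D3(BJ)/def2-SVP in the gas phase that comes to 95.0 kcal/mol. Beside it stands a reaction energy of 37.0 kcal/mol in electronic energy between the minima at the two ends of the path at B3LYP-D3(BJ)/def2-SVP in the gas phase. I take this pair as my reference and go through the single points in turn.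

I start with the first single point. It yields a barrier in electronic energy above the minimum at the reactant end of the path at B3LYP/def2-SVP//B3LYP-D3(BJ)/def2-SVP in the gas phase that comes to 94.9 kcal/mol. Its companion is a reaction energy of 36.7 kcal/mol in electronic energy between the minima at the two ends of the path at B3LYP/def2-SVP//B3LYP-D3(BJ)/def2-SVP in the gas phase. Now the shift: in electronic energy in the gas phase, the change from B3LYP-D3(BJ)/def2-SVP to B3LYP/def2-SVP//B3LYP-D3(BJ)/def2-SVP moves the barrier, counted from the minimum at the reactant end of the path, by 0.0 kcal/mol, which counts as about the same.

I move on to the next single point. Here I get a barrier in electronic energy above the minimum at the reactant end of the path at M06-2X/def2-TZVP//B3LYP-D3(BJ)/def2-SVP in the gas phase that comes to 95.8 kcal/mol. The same structures also deliver a reaction energy of 30.4 kcal/mol in electronic energy between the minima at the two ends of the path at M06-2X/def2-TZVP//B3LYP-D3(BJ)/def2-SVP in the gas phase. I note the shift: in electronic energy in the gas phase, the change from B3LYP-D3(BJ)/def2-SVP to M06-2X/def2-TZVP//B3LYP-D3(BJ)/def2-SVP moves the barrier, counted from the minimum at the reactant end of the path, by 0.8 kcal/mol, which counts as about the same.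

One single point remains. This one yields a barrier in electronic energy above the minimum at the reactant end of the path at ωB97M-V/def2-TZVP//B3LYP-D3(BJ)/def2-SVP in the gas phase that comes to 96.5 kcal/mol. With it comes a reaction energy of 31.9 kcal/mol in electronic energy between the minima at the two ends of the path at ωB97M-V/def2-TZVP//B3LYP-D3(BJ)/def2-SVP in the gas phase. I close the list with the shift: in electronic energy in the gas phase, the change from B3LYP-D3(BJ)/def2-SVP to ωB97M-V/def2-TZVP//B3LYP-D3(BJ)/def2-SVP raises the barrier, counted from the minimum at the reactant end of the path, by 1.5 kcal/mol.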